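Seeing `C=[C:6]1C[C:2](O)=[CH:1][NH:5]1>>[H]/[N:5]=[CH:1]/[C:2]1(O)C[C:6]1=C`, the forecaster thought of a ring contraction, with C6 passing from N5 over to C2. The drawing is easy to read for anyone who makes molecules. On the left stands a five-membered ring of N5, C1, C2, a ring methylene and C6. C2 carries the hydroxyl group, C1 and C2 share a double bond, and C6 carries an exocyclic methylene. On the right the ring has three atoms: C2, the same ring methylene and C6. The hydroxyl group and the exocyclic methylene stay where they were, and C1 and N5 now hang off C2 as a side chain with a carbon-nitrogen double bond. In terms of bonds, C2-C6 forms, N5-C6 breaks, N5-C1 rises to a double bond and C2-C1 drops to a single bond.

The forecaster reasoned that a carbon-nitrogen single bond must break with no strongly stabilizing charge separation to help. It expected the cost of closing the new ring to be largely paid at the transition state. It judged the shift of C6 orbitally awkward. The forecaster mistakenly thought the hydroxyl group would help C2 attack C6 (an enol hydroxyl pushes electron density onto the far carbon, here C1), and it reasoned that the nitrogen lone pair would help expel C6; it expected both pushes to be modest. The forecaster concluded that the barrier would have to pay for all of this. The forecaster reasoned that the product would lie well above the reactant, and that the transition state should resemble it. It expected a late transition state, with the forming C2-C6 bond fairly short and the breaking N5-C6 bond already stretched a good deal.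

So what does this move cost? The convention comes first: what follows is electronic energy at ωB97M-V/def2-TZVP on geometries from B3LYP-D3(BJ)/def2-SVP in the gas phase wherever nothing else is named, with each barrier counted from the minimum at the reactant end of the path. For the climb out of the five-membered ring, the calculation gives a barrier of 85.0 kcal/mol in electronic energy above the minimum at the reactant end of the path at ωB97M-V/def2-TZVP//B3LYP-D3(BJ)/def2-SVP in the gas phase. The blind forecast of 49.0 kcal/mol for the barrier in electronic energy above the minimum at the reactant end of the path at ωB97M-V/def2-TZVP//B3LYP-D3(BJ)/def2-SVP in the gas phase lies 36.0 kcal/mol under the calculated value. The two ends of the same path are separated by a reaction energy of 31.1 kcal/mol in electronic energy between the minima at the two ends of the path at ωB97M-V/def2-TZVP//B3LYP-D3(BJ)/def2-SVP in the gas phase.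

Now the geometry, starting with the bond that has to be made. The finished three-membered ring has C2-C6 at 1.48 Å at the product end of the path. Back at the top of the climb, the optimised structure has C2-C6 at 2.13 Å at the transition state. The forecast of 2.08 Å for C2-C6 is 0.05 Å shorter than the calculated value and counts as a hit.

Next comes the bond that has to go. The five-membered ring starts with N5-C6 at 1.40 Å at the reactant end of the path. The saddle point has N5-C6 at 2.35 Å at the transition state. The forecast of 2.02 Å for N5-C6 is 0.33 Å shorter than the calculated value.

The bonding itself comes next, and with it a note on terms: charges are IAO charges and bond orders are Wiberg bond orders in the IAO basis, at B3LYP-D3(BJ)/def2-SVP. The two bonds that are made and broken show a C2-C6 bond order of 0.36 at the transition state and an N5-C6 bond order of 0.31. The two bonds inside the side chain show an N5-C1 bond order of 1.61 and a C2-C1 bond order of 1.31.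

What happens to the charge on the atoms involved? The nitrogen goes from -0.31 e on N5 at the reactant end of the path to -0.47 e on N5 at the transition state. The carbon that moves goes from 0.13 e on C6 at the reactant end of the path to 0.09 e on C6 at the transition state.

How far has each change come at the saddle point? C2-C6 has covered 38% of the way to its product bond order, and N5-C6 has covered 74% of the way to its product bond order. On average the two forming and breaking bonds stand at 56% of their change in bond order. In the calculation, at the transition state, C2-C6 is less advanced than N5-C6, and the path runs in one stage. The blind forecast that the transition state would be late does not hold: the saddle point is central.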